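`C/[C:5](N)=[NH+:6]/[C-:2](C)O.[CH4:3]`

C2-C3, C5-H3 and C3-H3 are the bonds to be made and broken in `C/[C:5](N)=[NH+:6]/[C-:2](C)O.[CH4:3]>>C[CH:5](N)[NH:6][C:2](C)(O)[CH3:3]`. The class of this step gathers steps that start from two molecules, drawn from a public data set and recomputed alike, in each of which, as here, a carbon-carbon bond forms, a carbon-hydrogen bond forms, a carbon-hydrogen bond breaks and a carbon-nitrogen double bond becomes a single bond. The sorting looks at the changing bonds and at which of them share an atom, at nothing beyond in the molecules; the members hold up to 10 non-hydrogen atoms. One molecule is an open chain of C5, N6 and C2, neutral overall and drawn with two opposite formal charges. C5 bears a methyl group and an amino group and is double-bonded to N6. N6 carries one hydrogen and the formal positive charge. C2, bonded to N6, bears a methyl group and a hydroxyl group, has no hydrogen and carries the formal negative charge. The other molecule is methane, with C3 as its carbon and H3 as the one of its hydrogens that reacts. The C3-H3 bond breaks, and in the same step the new C2-C3 and C5-H3 bonds form, which places the methane carbon and its hydrogen on opposite ends of the chain, with N6 between them. The product is an open-chain amine with no formal charges: C2 now bears two methyl groups, the hydroxyl group and N6; C5 bears the former H3, a methyl group, the amino group and N6; and N6 has only single bonds. Barriers from the separated molecules, in electronic energy, in the gas phase, on geometries optimised at B3LYP-D3(BJ)/def2-SVP. The barrier of this step: 30.1 kcal/mol at M06-2X/def2-TZVP; 28.5 kcal/mol at ωB97M-V/def2-TZVP; the move, -1.6 kcal/mol. That move has a median of -1.2 kcal/mol in its class (78 steps computed alike) and runs from -1.8 kcal/mol to -0.5 kcal/mol in eight of ten: this step lies inside that span. For a next step of this class computed alike: add the class's median to the barrier at M06-2X/def2-TZVP and allow for 0.7 kcal/mol: in eight of ten or more of these steps the sum lay that near the barrier at ωB97M-V/def2-TZVP. With nothing added this step's barriers at M06-2X/def2-TZVP and at ωB97M-V/def2-TZVP lie 1.6 kcal/mol apart; the class's median added gives a sum of 28.9 kcal/mol, 0.4 kcal/mol away: within the allowance. This step is itself among the 78 steps counted.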